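`Fc1ccccc1[C:7]#[N+:6][S-:8].c1csc([C:5]#[CH:3])c1`

An ortho-fluorophenyl ring sits on C7, which is bonded to N6, and N6 carries the terminal S8. N6 bears a formal plus charge and S8 a formal minus charge. On the other partner a thienyl ring sits on C5, and C3 carries the hydrogen of the alkyne. Drawn in full, the step is `Fc1ccccc1[C:7]#[N+:6][S-:8].c1csc([C:5]#[CH:3])c1>>Fc1ccccc1-[c:7]1[n:6][s:8][c:5](-c2cccs2)[cH:3]1`.

The step drawn here, read from left to right, is a 1,3-dipolar cycloaddition of a nitrile sulfide to an alkyne.

Which bonds must appear? C7-C3 forms and S8-C5 forms. The drawn product has a five-membered ring that carries both the fluorophenyl and the thienyl groups.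

How hard should the climb be, judged from the structures alone? The forecaster reasoned that a nitrile sulfide was a high-energy, short-lived dipole with a small frontier gap to an alkyne. It reasoned that the thienyl group would raise the occupied orbital of the alkyne and that the fluorophenyl group would lower the unoccupied orbital of the dipole. The cycloaddition should therefore be easier than additions of more stabilized dipoles. The forecaster judged that bending the two linear partners toward the ring would be the only significant cost.

How much energy should the step give back? The forecaster expected a release of energy since two weak pi bonds would give way to two sigma bonds and an aromatic ring would form. It also expected the loss of the unstable dipole to add to that release. The forecaster reasoned that a carbon-sulfur bond would keep the release somewhat below that of nitrile oxide additions.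

For the climb itself, barriers are counted from the separated molecules; unless something else is named they are given in electronic energy, in the gas phase, at ωB97M-V/def2-TZVP//B3LYP-D3(BJ)/def2-SVP. The calculation finds a barrier in electronic energy above the separated molecules at ωB97M-V/def2-TZVP//B3LYP-D3(BJ)/def2-SVP in the gas phase that comes to 11.6 kcal/mol. The blind forecast of 14.0 kcal/mol for the barrier in electronic energy above the separated molecules at ωB97M-V/def2-TZVP//B3LYP-D3(BJ)/def2-SVP in the gas phase came out 2.4 kcal/mol too high.

From where else can the count begin? The second starting point is the minimum at the reactant end of the path, where the two partners form a complex. This minimum gives a barrier in electronic energy above the complex of the two partners at ωB97M-V/def2-TZVP//B3LYP-D3(BJ)/def2-SVP in the gas phase that comes to 20.2 kcal/mol. How far apart do the two starting points lie? Counted from the complex of the two partners the barrier in electronic energy at B3LYP-D3(BJ)/def2-SVP in the gas phase is 10.8 kcal/mol higher than counted from the separated molecules. Keep basis-set superposition in mind: with a double-zeta basis, partners that sit close use each other's basis functions, so the complex and the saddle point both come out a few kcal/mol too low relative to the separated molecules.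

What do other levels make of the same structures? On the geometries optimised at B3LYP-D3(BJ)/def2-SVP, the saddle point's and those of the minima on both sides, the barrier in electronic energy above the separated molecules in the gas phase comes to 7.1 kcal/mol at B3LYP-D3(BJ)/def2-SVP, 9.4 kcal/mol at B3LYP-D3(BJ)/def2-TZVP, 13.4 kcal/mol at ωB97X-D/6-311+G(d,p), 11.4 kcal/mol at ωB97X-D/def2-SVP and 11.6 kcal/mol at ωB97M-V/def2-TZVP. Each can also be set beside the level of the geometries. Set against B3LYP-D3(BJ)/def2-SVP, B3LYP-D3(BJ)/def2-TZVP//B3LYP-D3(BJ)/def2-SVP raises the barrier, counted from the separated molecules, by 2.3 kcal/mol, both in electronic energy in the gas phase. In the same way, set against B3LYP-D3(BJ)/def2-SVP, ωB97X-D/def2-SVP//B3LYP-D3(BJ)/def2-SVP raises the barrier, counted from the separated molecules, by 4.3 kcal/mol, both in electronic energy in the gas phase. Likewise, set against B3LYP-D3(BJ)/def2-SVP, ωB97X-D/6-311+G(d,p)//B3LYP-D3(BJ)/def2-SVP raises the barrier, counted from the separated molecules, by 6.2 kcal/mol, both in electronic energy in the gas phase.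

What happens once a continuum surrounds the molecules? Going from the gas phase to a conductor-like polarizable continuum model of toluene at B3LYP-D3(BJ)/def2-SVP, in electronic energy, raises the barrier, counted from the separated molecules, by 1.1 kcal/mol, and going from the gas phase to the SMD (solvation model based on density) continuum model of toluene at B3LYP-D3(BJ)/def2-SVP, in electronic energy, raises the barrier, counted from the separated molecules, by 2.0 kcal/mol. For the second solvent, going from the gas phase to a conductor-like polarizable continuum model of acetonitrile at B3LYP-D3(BJ)/def2-SVP, in electronic energy, raises the barrier, counted from the separated molecules, by 2.1 kcal/mol, and going from the gas phase to the SMD (solvation model based on density) continuum model of acetonitrile at B3LYP-D3(BJ)/def2-SVP, in electronic energy, raises the barrier, counted from the separated molecules, by 2.3 kcal/mol.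

Where does the step lead? The path shows a reaction energy of -67.3 kcal/mol in electronic energy between the minima at the two ends of the path at B3LYP-D3(BJ)/def2-SVP in the gas phase. The calculation also has a reaction energy of -76.5 kcal/mol in electronic energy between the minima at the two ends of the path at ωB97M-V/def2-TZVP//B3LYP-D3(BJ)/def2-SVP in the gas phase. The step delivers a reaction energy of -87.6 kcal/mol in electronic energy between the separate, relaxed molecules of the two sides at ωB97M-V/def2-TZVP//B3LYP-D3(BJ)/def2-SVP in the gas phase. The blind forecast of -62.0 kcal/mol for the reaction energy in electronic energy between the separate, relaxed molecules of the two sides at ωB97M-V/def2-TZVP//B3LYP-D3(BJ)/def2-SVP in the gas phase came out 25.6 kcal/mol too high.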